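The question is how high the barrier of this step stands at several levels of theory, all on structures optimised at a single level, and how far each value lies from the value at that level.

The ring in which the bonds change is the ring of five reacting atoms at the saddle point of `COC(=O)[C:9](S(C)(=O)=O)=[N+:3]=[N-:7].FC[C:1]#[CH:4]>>COC(=O)[C@@:9]1(S(C)(=O)=O)[N:3]=[N:7][CH:4]=[C:1]1CF`: C9, N3, N7, C4 and C1. The step drawn here, read from left to right, is a 1,3-dipolar cycloaddition of a diazo compound to an alkyne.

The structures give the bond changes. C9 carries an ester group and a methylsulfonyl group and is doubly bonded to N3, which is bonded to the terminal N7. C1 and C4 are the two ends of the triple bond: C1 carries the fluoromethyl group and C4 carries a hydrogen. Two bonds form, C9-C1 and N7-C4, and they close a ring of five atoms in the drawn product. C9-N3 drops to a single bond and C1-C4 drops to a double bond. In the product, C9 is a ring carbon that keeps the ester group and the methylsulfonyl group.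

The saddle point and the minima on both sides were optimised at B3LYP-D3(BJ)/def2-SVP. Every other level is a single point on those structures. How high is the barrier at each level? And how far does each value lie from the value of the level that supplied the geometries?

For the energies, the level is B3LYP-D3(BJ)/def2-SVP in the gas phase, the energies are given in electronic energy and a barrier is counted from the separated molecules, unless something else is named. The level of the geometries gives a barrier of 10.7 kcal/mol at B3LYP-D3(BJ)/def2-SVP in the gas phase, in electronic energy, above the separated molecules. A single point with another name on the same basis set yields a barrier of 20.3 kcal/mol at B3LYP/def2-SVP//B3LYP-D3(BJ)/def2-SVP in the gas phase, in electronic energy, above the separated molecules. A change of basis set brings a barrier of 10.4 kcal/mol at B3LYP-D3(BJ)/6-31G(d)//B3LYP-D3(BJ)/def2-SVP in the gas phase, in electronic energy, above the separated molecules. Another functional on the original basis set comes out with a barrier of 11.0 kcal/mol at PBE0-D3(BJ)/def2-SVP//B3LYP-D3(BJ)/def2-SVP in the gas phase, in electronic energy, above the separated molecules. The last single point, with a different functional and a different basis set, gives a barrier of 21.1 kcal/mol at M06-2X/def2-TZVP//B3LYP-D3(BJ)/def2-SVP in the gas phase, in electronic energy, above the separated molecules.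

Now the reaction energies, in the same order of levels. The calculation starts from a reaction energy of -54.5 kcal/mol at B3LYP-D3(BJ)/def2-SVP in the gas phase, in electronic energy, between the separate, relaxed molecules of the two sides. The next single point has a reaction energy of -45.0 kcal/mol at B3LYP/def2-SVP//B3LYP-D3(BJ)/def2-SVP in the gas phase, in electronic energy, between the separate, relaxed molecules of the two sides. With the change of basis set there is a reaction energy of -55.1 kcal/mol at B3LYP-D3(BJ)/6-31G(d)//B3LYP-D3(BJ)/def2-SVP in the gas phase, in electronic energy, between the separate, relaxed molecules of the two sides. The next entry is a reaction energy of -62.1 kcal/mol at PBE0-D3(BJ)/def2-SVP//B3LYP-D3(BJ)/def2-SVP in the gas phase, in electronic energy, between the separate, relaxed molecules of the two sides. The last single point yields a reaction energy of -45.2 kcal/mol at M06-2X/def2-TZVP//B3LYP-D3(BJ)/def2-SVP in the gas phase, in electronic energy, between the separate, relaxed molecules of the two sides.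

That leaves the distance of each barrier from the value at the level of the geometries, level by level. To begin with, set against B3LYP-D3(BJ)/def2-SVP, B3LYP/def2-SVP//B3LYP-D3(BJ)/def2-SVP raises the barrier, counted from the separated molecules, by 9.6 kcal/mol; both barriers are in electronic energy in the gas phase. For the change of basis set, set against B3LYP-D3(BJ)/def2-SVP, B3LYP-D3(BJ)/6-31G(d)//B3LYP-D3(BJ)/def2-SVP moves the barrier, counted from the separated molecules, by 0.3 kcal/mol: the two values count as about the same; both barriers are in electronic energy in the gas phase. Turning to the next functional, set against B3LYP-D3(BJ)/def2-SVP, PBE0-D3(BJ)/def2-SVP//B3LYP-D3(BJ)/def2-SVP moves the barrier, counted from the separated molecules, by 0.3 kcal/mol: the two values count as about the same; both barriers are in electronic energy in the gas phase. Finally, set against B3LYP-D3(BJ)/def2-SVP, M06-2X/def2-TZVP//B3LYP-D3(BJ)/def2-SVP raises the barrier, counted from the separated molecules, by 10.4 kcal/mol; both barriers are in electronic energy in the gas phase.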